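`C[C:10]1=[C:5](c2cc(F)cc(F)c2)[CH2:6][CH:9]=[CH:2][CH2:1]1`

A: On C5 of `C[C:10]1=[C:5](c2cc(F)cc(F)c2)[CH2:6][CH:9]=[CH:2][CH2:1]1` sits a difluorophenyl group, and C10 carries a methyl group.

B: And what stands next to the atoms that lose hydrogen?

A: C5 is bonded to C6, and C10 is bonded to C1. Each of C1 and C6 carries two hydrogens, among them H6 on C6 and H1 on C1.

B: Write out the step as drawn.

A: Here it is: `C[C:10]1=[C:5](c2cc(F)cc(F)c2)[CH2:6][CH:9]=[CH:2][CH2:1]1>>C[c:10]1[c:5](-c2cc(F)cc(F)c2)[cH:6][cH:9][cH:2][cH:1]1.[H][H]`. The step drawn here, read from left to right, is a loss of dihydrogen from a cyclohexa-1,4-diene to an arene. H6-H1 forms, while H6-C6 and C1-H1 break.

B: What would one expect from these structures alone?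

A: The forecaster reasoned that six electrons would move in a cycle, so the step should pass through a single transition state with no intermediate. The forecaster argued that the difluorophenyl group and the methyl group would leave the transfer essentially symmetric, so C1-H1 and H6-C6 should stretch to a similar extent. The forecaster reasoned that a strongly exothermic aromatization would keep the transition state from being late. It judged that the large bond reorganization would keep it from being very early, so it should stand central. The forecaster also reasoned that the cost would come from breaking H6-C6 and C1-H1, with only H6-H1 and the arene gained in return.

B: Then let us walk the path. What are the terms?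

A: For the path, what follows is electronic energy at B3LYP-D3(BJ)/def2-SVP in the gas phase wherever nothing else is named, with each barrier counted from the minimum at the reactant end of the path. By bond order is meant the Wiberg bond order in the IAO basis, by charge the IAO charge.

B: Where do H6-H1, H6-C6 and C1-H1 stand at the first point?

A: At 1% of the stretch of the path in which the bonds change the electronic energy at B3LYP-D3(BJ)/def2-SVP in the gas phase is 19.8 kcal/mol above the minimum at the reactant end of the path, with H6-H1 at 1.62 Å (bond order 0.04), H6-C6 at 1.15 Å (0.87), C1-H1 at 1.15 Å (0.86).

B: Where does the transition state lie?

A: The transition state comes at 35% of the stretch of the path in which the bonds change. The blind forecast that the transition state would be central holds: judged by how far the bond changes have come, the transition state is central.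

B: How high is that saddle point?

A: The calculation gives a barrier of 45.2 kcal/mol in electronic energy above the minimum at the reactant end of the path at B3LYP-D3(BJ)/def2-SVP in the gas phase. Beside it stands a barrier of 49.2 kcal/mol in electronic energy above the minimum at the reactant end of the path at ωB97M-V/def2-TZVP//B3LYP-D3(BJ)/def2-SVP in the gas phase. On the height, the blind forecast of 43.0 kcal/mol for the barrier in electronic energy above the minimum at the reactant end of the path at B3LYP-D3(BJ)/def2-SVP in the gas phase lies 2.2 kcal/mol under the calculated value.

B: Do C1-H1 and H6-C6 change one after the other, or as a pair?

A: Along the path C1-H1 and H6-C6 change together. Regarding the sequence of the pair, the blind forecast that the two bonds would change together along the path is left without a verdict here. The forecast that the path would run in one stage holds: the path has a single stage.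

B: Where do H6-H1, H6-C6 and C1-H1 stand at the next point you would show me?

A: At 73% of the stretch of the path in which the bonds change the electronic energy at B3LYP-D3(BJ)/def2-SVP in the gas phase is 31.3 kcal/mol above the minimum at the reactant end of the path, with H6-H1 at 0.78 Å (bond order 0.86), H6-C6 at 1.90 Å (0.10), C1-H1 at 1.90 Å (0.10). The point at 73% of that stretch is not the path's end: its energy stands 33.7 kcal/mol above the minimum at the product end of the path. The calculation gives a -2.4 kcal/mol reaction energy in electronic energy between the minima at the two ends of the path at B3LYP-D3(BJ)/def2-SVP in the gas phase. At this level, the product end lies higher in energy than the forecaster's guess of a strongly exothermic aromatization would put it.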